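`Fc1c(F)c(F)c(-c2ccc[n:8]c2)c(F)c1F.C[C:1](=[O:3])[O:7][OH:9]`

Start with what sits on the reacting atoms. N8 is the ring nitrogen of a pyridine, and the carbon next but one to it carries a pentafluorophenyl ring. On the other partner, O9 holds H9 and is joined to O7. O7 sits on C1, which also bears a methyl group and the doubly bonded O3.

The change as drawn is `Fc1c(F)c(F)c(-c2ccc[n:8]c2)c(F)c1F.C[C:1](=[O:3])[O:7][OH:9]>>Fc1c(F)c(F)c(-c2ccc[n+:8]([O-:9])c2)c(F)c1F.C[C:1]([OH:3])=[O:7]`.

As drawn, from left to right, this step is an oxidation of a pyridine at nitrogen to its N-oxide by a peracid.

Two bonds form, N8-O9 and H9-O3, and two break, O9-H9 and O9-O7. In the drawing, C1-O3 drops to a single bond and O7-C1 rises to a double bond.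

The forecaster reasoned that the pentafluorophenyl ring would pull density out of the pyridine and weaken N8 as a nucleophile. It expected a barrier above that of a plain pyridine. The forecaster judged that the energy would go into stretching the weak O9-O7 bond as N8 approached O9. The shift of H9 was thought to cost almost nothing and should complete only past the transition state. A weak oxygen-oxygen bond and a deactivated nitrogen should give a central transition state. The whole change should run through a single transition state in one stage, since the proton motion would be tied to the same event.

The setting, unless another is named: electronic energy, B3LYP-D3(BJ)/def2-SVP, the gas phase, with a barrier measured from the complex of the two partners. Bond orders are Wiberg bond orders in the IAO basis.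

The atoms to look at are N8, O9, H9 and O3. Once 5% of the stretch of the path in which the bonds change lies behind, the electronic energy at B3LYP-D3(BJ)/def2-SVP in the gas phase has come to 18.3 kcal/mol above the complex of the two partners; N8-O9 measures 2.13 Å (bond order 0.12), H9-O3 measures 1.73 Å (0.10), O9-H9 measures 0.99 Å (0.74), O9-O7 measures 1.54 Å (0.84).

Where does the transition state lie? The transition state lies at 47% of the stretch of the path in which the bonds change. The blind forecast that the transition state would be central does not hold: at the transition state the four forming and breaking bonds stand, on average, at 31% of their change in bond order; under 40% counts as early and over 60% as late, so it is early; the per cent of the stretch measures something else, the place on the way.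

How high is that pass? The climb comes out as a 32.4 kcal/mol barrier at ωB97M-V/def2-TZVP//B3LYP-D3(BJ)/def2-SVP in the gas phase, in electronic energy, above the complex of the two partners. Beside it stands a 27.0 kcal/mol barrier at B3LYP-D3(BJ)/def2-SVP in the gas phase, in electronic energy, above the complex of the two partners. The blind forecast of 17.0 kcal/mol for the barrier in electronic energy above the complex of the two partners at B3LYP-D3(BJ)/def2-SVP in the gas phase came out 10.0 kcal/mol too low.

Do the four bonds change together or one after the other? The blind forecast that O9-O7 would change before O9-H9 along the path holds: along the path O9-H9 lags behind O9-O7. The calculation finds that O9-O7 is half changed at 43% of the stretch of the path in which the bonds change, and O9-H9 is half changed at 86% of that stretch. Along the path H9-O3 lags behind O9-O7.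

As for the shape of the profile, the blind forecast that the path would run in one stage holds: the path runs in one stage.

Now look at H9 and its two neighbours, O9 and O3. Once 99% of the stretch of the path in which the bonds change lies behind, the electronic energy at B3LYP-D3(BJ)/def2-SVP in the gas phase has come to 4.8 kcal/mol below the complex of the two partners; N8-O9 measures 1.38 Å (bond order 1.14), H9-O3 measures 1.02 Å (0.67), O9-H9 measures 1.52 Å (0.19), O9-O7 measures 2.30 Å (0.02).

The path goes on beyond the point at 99% of that stretch: the energy there is still 24.3 kcal/mol above the minimum at the product end of the path.

The step as a whole has a reaction energy of -29.1 kcal/mol at B3LYP-D3(BJ)/def2-SVP in the gas phase, in electronic energy, between the minima at the two ends of the path.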